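The forecaster could see the two starting molecules, the product, the bonds that change, the level and the medium. The calculation's numbers stayed hidden from it.

The step as drawn is `Br[C:6]([CH:1]=[CH2:7])=[CH2:5].CCC(=O)[C:4](C)=[CH2:3]>>CCC(=O)[C@:4]1(C)[CH2:5][C:6](Br)=[CH:1][CH2:7][CH2:3]1`.

As drawn, from left to right, this step is a Diels-Alder reaction.

Partner A is `[CH2:7]=[CH:1][C:6](=[CH2:5])Br`, which bears C1, C5, C6 and C7, and partner B is `[CH2:3]=[C:4](C)C(=O)CC`, which bears C3 and C4. Two bonds form, C7-C3 and C5-C4, and they close a six-membered ring. C3 is a terminal methylene, while C4 bears a methyl group and the propanoyl group, and C4 ends up quaternary. The bromine sits on C6, next to C5.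

What should the step cost? The forecaster reasoned that two separate molecules joining into one would pay for lost translational and rotational freedom. It reasoned that building the quaternary centre should push the barrier up further.

How long should the forming bonds be at the saddle point? The forecaster expected the open methylene C3 to be easy to approach. It reasoned that the bond to the more substituted carbon should stay longer. C5-C4 was expected to be the longer forming bond and C7-C3 the shorter one. The forecaster thought the bromine on C6 would push the same way.

Where on the path should the transition state sit? The forecaster expected it on the early side because full bonding should not have developed yet.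

How high is the barrier, then? Here the level is ωB97M-V/def2-TZVP//B3LYP-D3(BJ)/def2-SVP in the gas phase, energies are told in free energy (harmonic, 1 atm) and a barrier is measured from the separated molecules, save where something else is named. Overall the step comes to a -26.2 kcal/mol reaction energy in free energy (harmonic, 1 atm) between the separate, relaxed molecules of the two sides at ωB97M-V/def2-TZVP//B3LYP-D3(BJ)/def2-SVP in the gas phase. One measure of the climb is a barrier of 11.2 kcal/mol in electronic energy above the separated molecules at B3LYP-D3(BJ)/def2-SVP in the gas phase. The second measure of the climb is a barrier of 33.3 kcal/mol in free energy (harmonic, 1 atm) above the separated molecules at ωB97M-V/def2-TZVP//B3LYP-D3(BJ)/def2-SVP in the gas phase. The blind forecast of 33.0 kcal/mol for the barrier in free energy (harmonic, 1 atm) above the separated molecules at ωB97M-V/def2-TZVP//B3LYP-D3(BJ)/def2-SVP in the gas phase lies 0.3 kcal/mol under the calculated value and counts as a hit.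

What do the two molecules pay to reach that geometry? The electronic distortion energy of partner A at B3LYP-D3(BJ)/def2-SVP in the gas phase, 17.8 kcal/mol, is larger than that of partner B, 11.7 kcal/mol. Set against this stands an electronic interaction energy of -18.4 kcal/mol between the two distorted partners at the transition state at B3LYP-D3(BJ)/def2-SVP in the gas phase.

What does the saddle point look like? The structure has a single imaginary frequency of 439i cm-1, and the reacting atoms form a ring of six atoms there. The arrangement is exo, and s-cis at the carbonyl group on C4. The new bond at C3 shows a C7-C3 distance of 2.09 Å at the transition state. The forecast of 2.15 Å for C7-C3 is 0.06 Å longer than the calculated value and counts as a hit. The new bond at C4 shows a C5-C4 distance of 2.50 Å. The forecast of 2.50 Å for C5-C4 is exactly the calculated value and counts as a hit. In the imaginary mode, C7-C3 makes up 66% of the stretching of the two forming bonds in the imaginary mode, and C5-C4 makes up 34% of the stretching of the two forming bonds in the imaginary mode.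

Next comes the bonding. The bond orders are of Wiberg's kind, in the IAO basis and the charges are IAO charges, at B3LYP-D3(BJ)/def2-SVP. How far have the new bonds come? The optimised structure has a C7-C3 bond order of 0.44 at the transition state and a C5-C4 bond order of 0.24. Within partner A stand a C1-C6 bond order of 1.33, a C7-C1 bond order of 1.47 and a C6-C5 bond order of 1.57, and within partner B stands a C3-C4 bond order of 1.44.

Placed on the path from the reactants to the product, C7-C3 stands at 44% of its change in bond order, and C5-C4 stands at 25% of its change in bond order. The two forming bonds have made 34% of their change in bond order on average. The blind forecast that the transition state would be early holds: the saddle point is early.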